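Question: what happens, bond by bond and in energy, when the azide group of `CCC(=O)c1cccc(C(=O)N=[N+]=[N-])c1` gives up dinitrogen?

The reaction as drawn is `CCC(=O)c1ccc[c:4]([C:5](=O)[N:6]=[N+:7]=[N-:3])c1>>CCC(=O)c1ccc[c:4]([N:6]=[C:5]=O)c1.[N:7]#[N:3]`. The step drawn here, read from left to right, is a Curtius rearrangement.

At the reactant end stands a benzene ring with two groups in meta positions. One is a propanoyl group, a ketone side chain, and none of its bonds stands among those that change. The other sits on ring carbon C4: a carbonyl carbon, C5, which carries its oxygen and the azide chain. Read outward from C5, that chain runs N6, N7, N3, with a formal positive charge on N7 and a formal negative charge on N3. C4-C5 and C5-N6 are drawn as single bonds, N6-N7 and N7-N3 as double bonds. C4 and N6 share the neighbour C5 and have no bond between them.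

Now compare the right side of the arrow. There the chain runs from C4 through N6 and C5 to the oxygen, and N7 with N3 forms a molecule of its own. One bond forms and two break: C4-N6 forms, C4-C5 breaks, N6-N7 breaks. Two further bonds change order: C5-N6 rises to a double bond and N7-N3 rises to a triple bond.

Four things are open. Do these bonds change together or one after the other? Where on the path does the transition state lie? How high is the barrier? What energy lies between the two ends of the path?

Unless something else is named, an energy here is an electronic energy at B3LYP-D3(BJ)/def2-SVP in the gas phase, and a barrier is counted from the minimum at the reactant end of the path. The bond orders are of Wiberg's kind, in the IAO basis and the charges are IAO charges.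

Look at the distance C4-N6 and at the two bonds that must break: at 2% of the stretch of the path in which the bonds change the electronic energy at B3LYP-D3(BJ)/def2-SVP in the gas phase is 17.4 kcal/mol above the minimum at the reactant end of the path, with C4-N6 at 2.36 Å (bond order 0.02), C4-C5 at 1.52 Å (0.94), N6-N7 at 1.35 Å (1.31).

Next, keep an eye on N6-N7, the bond that ties N7 and N3 to the rest of the molecule. Where, then, does the saddle point stand? The transition state lies at 22% of the stretch of the path in which the bonds change. Judged by how far the bond changes have come, the transition state is early.

The climb to this saddle point comes out as a barrier of 41.1 kcal/mol in electronic energy above the minimum at the reactant end of the path at B3LYP-D3(BJ)/def2-SVP in the gas phase. Beside it stands a barrier of 31.9 kcal/mol in electronic energy above the minimum at the reactant end of the path at ωB97M-V/def2-TZVP//B3LYP-D3(BJ)/def2-SVP in the gas phase.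

Now the order of events: do the bonds change as one, or one after the other? Along the path the bonds change in one stage. Inside that stage, along the path N6-N7 changes before C4-N6, and along the path C4-C5 lags behind N6-N7.

At what point of the stretch does each of the three bonds reach its midway mark? N6-N7 is half changed at 17% of the stretch of the path in which the bonds change. C4-N6 is half changed at 44% of that stretch, and C4-C5 is half changed at 44% of that stretch.

C4 is the atom that has to pass from C5 to N6. Its two bonds are the ones to read next, with N6-N7 beside them. At 51% of the stretch of the path in which the bonds change the electronic energy at B3LYP-D3(BJ)/def2-SVP in the gas phase is 15.1 kcal/mol above the minimum at the reactant end of the path, with C4-N6 at 1.72 Å (bond order 0.65), C4-C5 at 1.72 Å (0.40), N6-N7 at 2.27 Å (0.04).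

The point at 51% of that stretch is not the path's end: its energy stands 61.0 kcal/mol above the minimum at the product end of the path. The step has a reaction energy in electronic energy between the minima at the two ends of the path at B3LYP-D3(BJ)/def2-SVP in the gas phase that comes to -45.9 kcal/mol. B3LYP-D3(BJ)/def2-SVP puts this step's reaction energy too high: on the same geometries ωB97M-V/def2-TZVP gives -54.1 kcal/mol.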